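`C[N+:3](=[CH2:7])[N-:9]C(=O)C(F)(F)F.C[C:2](CO)=[CH2:8]`

How high is the barrier for this step, and how much does the number depend on the level of theory?

Two new bonds are the place to begin, C7-C2 and N9-C8, and you can read them off the reaction as drawn: `C[N+:3](=[CH2:7])[N-:9]C(=O)C(F)(F)F.C[C:2](CO)=[CH2:8]>>C[N:3]1[CH2:7][C@@:2](C)(CO)[CH2:8][N:9]1C(=O)C(F)(F)F`. On the left, the methylene end C7 is double-bonded to N3, which carries the positive charge and a methyl group. N3 is joined to N9, which carries the negative charge and the trifluoroacetyl group. In the other molecule, the double bond runs between C2 and the methylene end C8, and C2 bears a methyl group and a hydroxymethyl group. C7-C2 forms, and N9-C8 forms. Nothing on the drawing breaks outright: C7-N3 drops to a single bond, and so does C2-C8. The product therefore holds a five-membered ring of N3, C7, C2, C8 and N9.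

As drawn, from left to right, this step is a 1,3-dipolar cycloaddition of an azomethine imine to an alkene.

The saddle point between these two sides has the exo shape. It was located at B3LYP-D3(BJ)/def2-SVP, as were the minima on both sides, and every other level here is a single point on those structures. Two questions are open. How high is the barrier at the geometry's own level? And what does each of the other levels give for the barrier and the reaction energy?

Let us take the geometry's own level first. The setting, unless another is named: electronic energy, B3LYP-D3(BJ)/def2-SVP, the gas phase, with a barrier measured from the separated molecules. The calculation gives this step a 6.0 kcal/mol barrier at B3LYP-D3(BJ)/def2-SVP in the gas phase, in electronic energy, above the separated molecules. The two sides are related by a reaction energy of -43.4 kcal/mol at B3LYP-D3(BJ)/def2-SVP in the gas phase, in electronic energy, between the separate, relaxed molecules of the two sides.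

Now swap the functional and keep the basis set. This single point yields a 5.5 kcal/mol barrier at PBE0-D3(BJ)/def2-SVP//B3LYP-D3(BJ)/def2-SVP in the gas phase, in electronic energy, above the separated molecules. It comes with a reaction energy of -52.1 kcal/mol at PBE0-D3(BJ)/def2-SVP//B3LYP-D3(BJ)/def2-SVP in the gas phase, in electronic energy, between the separate, relaxed molecules of the two sides. Set against B3LYP-D3(BJ)/def2-SVP, PBE0-D3(BJ)/def2-SVP//B3LYP-D3(BJ)/def2-SVP moves the barrier, counted from the separated molecules, by 0.5 kcal/mol: the two values count as about the same; both barriers are in electronic energy in the gas phase.

Next, keep that functional and change the basis set. What do we have now? The step has an 11.2 kcal/mol barrier at PBE0-D3(BJ)/def2-TZVP//B3LYP-D3(BJ)/def2-SVP in the gas phase, in electronic energy, above the separated molecules. Beside it stands a reaction energy of -44.4 kcal/mol at PBE0-D3(BJ)/def2-TZVP//B3LYP-D3(BJ)/def2-SVP in the gas phase, in electronic energy, between the separate, relaxed molecules of the two sides. Set against B3LYP-D3(BJ)/def2-SVP, PBE0-D3(BJ)/def2-TZVP//B3LYP-D3(BJ)/def2-SVP raises the barrier, counted from the separated molecules, by 5.2 kcal/mol; both barriers are in electronic energy in the gas phase.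

One level remains, a third functional on that same basis set. The single point arrives at a 14.3 kcal/mol barrier at ωB97M-V/def2-TZVP//B3LYP-D3(BJ)/def2-SVP in the gas phase, in electronic energy, above the separated molecules. With it comes a reaction energy of -44.7 kcal/mol at ωB97M-V/def2-TZVP//B3LYP-D3(BJ)/def2-SVP in the gas phase, in electronic energy, between the separate, relaxed molecules of the two sides. Set against B3LYP-D3(BJ)/def2-SVP, ωB97M-V/def2-TZVP//B3LYP-D3(BJ)/def2-SVP raises the barrier, counted from the separated molecules, by 8.3 kcal/mol; both barriers are in electronic energy in the gas phase.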